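The bonds to be made and broken can be read off `C[CH:7](O[C:9](O)=[O:6])[C:3](=O)[OH:2]>>C[CH:7]1O[C:9]1(O)[OH:6].O=[C:3]=[O:2]`. C7-C9 forms and O6-H2 forms; C7-C3 breaks and O2-H2 breaks. C3-O2 rises to a double bond, and C9-O6 drops to a single bond.

What does that leave? C3 departs with both its oxygens, O2 among them, as carbon dioxide. H2 passes from O2 to O6. C7, C9 and the oxygen between them close a three-membered ring, and C9 carries two hydroxy groups.

Where do these changes meet? At the saddle point the reacting atoms C7, C9, O6, H2, O2 and C3 form a ring of six atoms. That saddle point and the minima on both sides were optimised at B3LYP-D3(BJ)/def2-SVP in the gas phase; each other level named below is a single point on those geometries.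

Two questions stay open. How high is the climb to this saddle point, and how far does the number differ from level to level?

Energies are given in electronic energy at B3LYP-D3(BJ)/def2-SVP in the gas phase, unless something else is named, and a barrier is counted from the minimum at the reactant end of the path. The step from `CC(OC(=O)O)C(=O)O` faces a barrier of 60.7 kcal/mol in electronic energy above the minimum at the reactant end of the path at B3LYP-D3(BJ)/def2-SVP in the gas phase.

The next level takes away the dispersion term and keeps the basis set. Its single point yields a barrier of 60.7 kcal/mol in electronic energy above the minimum at the reactant end of the path at B3LYP/def2-SVP//B3LYP-D3(BJ)/def2-SVP in the gas phase.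

The last level changes both functional and basis set. Here the calculation arrives at a barrier of 64.1 kcal/mol in electronic energy above the minimum at the reactant end of the path at ωB97M-V/def2-TZVP//B3LYP-D3(BJ)/def2-SVP in the gas phase.

And the other end of the path, with the three-membered ring and carbon dioxide? The geometry's own level comes to a reaction energy of 22.6 kcal/mol in electronic energy between the minima at the two ends of the path at B3LYP-D3(BJ)/def2-SVP in the gas phase. The second level carries a reaction energy of 20.5 kcal/mol in electronic energy between the minima at the two ends of the path at B3LYP/def2-SVP//B3LYP-D3(BJ)/def2-SVP in the gas phase. The third level gives a reaction energy of 18.9 kcal/mol in electronic energy between the minima at the two ends of the path at ωB97M-V/def2-TZVP//B3LYP-D3(BJ)/def2-SVP in the gas phase.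

What separates each level from the geometry's own? Take the dispersion term on its own: at B3LYP-D3(BJ)/def2-SVP, in electronic energy, the D3(BJ) dispersion term moves the barrier, counted from the minimum at the reactant end of the path, by 0.1 kcal/mol, which counts as about the same.

One question remains, the step across functional and basis set. Going from B3LYP-D3(BJ)/def2-SVP to ωB97M-V/def2-TZVP//B3LYP-D3(BJ)/def2-SVP, in electronic energy in the gas phase, raises the barrier, counted from the minimum at the reactant end of the path, by 3.3 kcal/mol.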